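Student: When diazomethane meets this alkene, which bonds change, and what barrier does the step have?

Tutor: Start with what is drawn, a methylene end on one molecule and an ethyl group and a methyl group on the double bond of the other: `[CH2:1]=[N+:6]=[N-:3].CC/[CH:4]=[CH:5]/C>>CC[C@H:4]1[CH2:1][N:6]=[N:3][C@@H:5]1C`. The step drawn here, read from left to right, is a 1,3-dipolar cycloaddition of a diazo compound to an alkene.

Take diazomethane, a chain of three heavy atoms. C1 carries two hydrogens and is double-bonded to N6. N6 is the middle atom of the chain, drawn with a formal positive charge. N3 is the outer nitrogen, drawn with a formal negative charge.

The other molecule is an open chain of five carbons, with its double bond between C4 and C5. C4 bears one hydrogen and the ethyl group. C5 bears one hydrogen and the methyl group. These two groups are drawn trans across the double bond, and neither alkene carbon carries any atom beyond carbon and hydrogen.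

Now read the changes from the two drawings. Two bonds form. C1-C4 joins the methylene carbon to the alkene carbon with the ethyl group, and N3-C5 joins the outer nitrogen to the alkene carbon with the methyl group. C1-N6 drops to a single bond, and C4-C5 drops to a single bond. N6-N3 is drawn double on both sides of the arrow.

What is new in the product is a five-membered ring of C1, C4, C5, N3 and N6, with no formal charge on either nitrogen. C4 and C5 are now stereocentres, each drawn with a defined configuration and each still bearing its hydrogen and its alkyl group.

B3LYP-D3(BJ)/def2-SVP, gas phase, for energies, geometries and harmonic frequencies alike; in this class two molecules meet at the saddle point, and both barriers count from the separated molecules. Vibrations keep half a quantum each even at absolute zero: the zero-point energy; its change on the way to the saddle point goes into the barrier. In electronic energy 14.7 kcal/mol, with zero-point energy 16.7 kcal/mol: this reaction's correction comes to +2.0 kcal/mol. 641 reactions of the class are counted: their median correction is +1.6 kcal/mol, and four of five run from +1.2 kcal/mol to +2.0 kcal/mol. What to try on a further reaction of the class: add 1.6 kcal/mol, allow a margin of 0.4 kcal/mol; at least four cases in five stayed inside that. Here: 14.7 kcal/mol plus 1.6 kcal/mol makes 16.3 kcal/mol, against 16.7 kcal/mol computed: 0.4 kcal/mol apart, inside the margin.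

How often such an estimate holds was counted on some computed cases of the class; for further cases it may hold less often.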